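`O=C1CC[N+:7](=[CH2:1])[N-:8]1.C1CC([CH:3]=[CH2:6])C1>>O=C1CC[N:7]2[CH2:1][C@@H:3](C3CCC3)[CH2:6][N:8]12`

`O=C1CC[N+:7](=[CH2:1])[N-:8]1.CN(C)C(=O)[CH:3]=[CH2:6]>>CN(C)C(=O)[C@@H:3]1[CH2:1][N:7]2CCC(=O)[N:8]2[CH2:6]1`

Taken from left to right as drawn, each of the two reactions is a 1,3-dipolar cycloaddition of an azomethine imine to an alkene.

The cyclobutyl member and the dimethylcarbamoyl member have the same azomethine imine on the left-hand side, a five-membered ring that contains one carbonyl group. In this dipole, N7 carries a formal positive charge and is joined by a double bond to C1, a methylene carbon outside the ring, while its ring neighbour N8 carries a formal negative charge. Beside the dipole stands, in each case, an alkene with the double bond C3-C6, in which C6 is the unsubstituted methylene end. The right-hand side of each reaction is one neutral molecule, built from two five-membered rings that share a nitrogen-nitrogen bond. It has two bonds that the left-hand side lacks: C1-C3 and N8-C6. The new ring runs through N7, C1, C3, C6 and N8. C1-N7 drops to a single bond, and C3-C6 drops to a single bond. The formal charges on N7 and N8 are gone. One group changes from one member to the other: a cyclobutyl ring in the cyclobutyl member, a dimethylcarbamoyl group in the dimethylcarbamoyl member. On both sides it sits directly on C3, an atom whose bonds change: on the left an alkene carbon, on the right the ring carbon between C1 and C6.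

Two reaction energies within 1.0 kcal/mol of each other are too close to call; otherwise the more negative one is named as the lower; what is compared throughout is the electronic reaction energy at B3LYP-D3(BJ)/def2-SVP; for both members the reaction energy is taken between the separate, relaxed molecules of the two sides, right-hand side less left-hand side; the structures of reactants and products were optimised once, in the gas phase, and both media use them.

The cyclobutyl member's reaction energy in the gas phase amounts to -43.1 kcal/mol, the dimethylcarbamoyl member's to -42.5 kcal/mol: too close to call, the difference being 0.6 kcal/mol.

Taken in a conductor-like polarizable continuum model of acetonitrile, the reaction energy is -36.8 kcal/mol in the cyclobutyl member's case and -35.7 kcal/mol in the dimethylcarbamoyl member's; the cyclobutyl member's reaction energy is the lower of the two, by 1.1 kcal/mol.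

The dimethylcarbamoyl member's reaction energy less the cyclobutyl member's equals the energy of an exchange on paper, in which the dimethylcarbamoyl member's reaction runs forwards and the cyclobutyl member's backwards.

The shifts from the gas phase to the conductor-like model of acetonitrile are +6.3 kcal/mol (the cyclobutyl member) and +6.8 kcal/mol (the dimethylcarbamoyl member); the difference between the two changes by 0.5 kcal/mol, from +0.6 kcal/mol to +1.1 kcal/mol.

Within the class (288 counted pairs from 303 reactions), this change of medium shifts a reaction energy by 5.5 kcal/mol and the difference within a pair by 0.8 kcal/mol, median sizes; in eight pairs out of ten the difference changes by at most 1.6 kcal/mol; of 200 pairs with a lower member in the gas phase, that member is still the lower in the conductor-like model of acetonitrile in 165, the other one in 3, and the call is too close in 32; this pair was itself counted for the class.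

On a further pair from this class, no correction is applied: the difference in the gas phase is taken over in the conductor-like model of acetonitrile, and eight times out of ten that misses by 1.6 kcal/mol or less; the lower member stays the lower in 165 of 200 pairs that can be ranked; single reaction energies are shifted at least twice as much, 5.5 kcal/mol against 0.8 kcal/mol in the median; the accuracy of the continuum model is not what these counts test.

This pair: a change of 0.5 kcal/mol in the difference, within the 1.6 kcal/mol that covers eight pairs in ten; in the gas phase no lower member can be named, while in the conductor-like model of acetonitrile the cyclobutyl member lies lower.

How often such an estimate holds was counted on some computed cases of the class; for further cases it may hold less often.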